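`Clc1ccc([C:6]#[N+:5][S-:1])cc1.N#CC[CH:3]=[CH2:8]>>N#CC[C@H:3]1[S:1][N:5]=[C:6](c2ccc(Cl)cc2)[CH2:8]1`

`Fc1ccccc1[C:6]#[N+:5][S-:1].N#CC[CH:3]=[CH2:8]>>N#CC[C@@H:3]1[S:1][N:5]=[C:6](c2ccccc2F)[CH2:8]1`

The two reactions drawn here belong to one class: read from left to right, each is a 1,3-dipolar cycloaddition of a nitrile sulfide to an alkene.

The single change between the two structures is the aryl group on C6. The 4-chlorophenyl member carries a chlorine on the ring carbon para to the one bound to C6, and the 2-fluorophenyl member carries a fluorine on a ring carbon ortho to it. In each nitrile sulfide, C6 is triple-bonded to N5, which bears a formal positive charge, and N5 is bonded to S1, which bears a formal negative charge. The partner in both members is allyl cyanide, whose C3-C8 double bond has a methylene end at C8, while C3 carries a cyanomethyl group. Two bonds form in each reaction: C6-C8 and S1-C3. C8-C3 drops to a single bond, and C6-N5, drawn triple in the nitrile sulfide, is drawn double in the product. No bond is drawn as broken outright. C6 gains a bond, so the varied aryl group stands directly on a reacting atom, and its halogen lies further off, within the aryl ring. Each product is a five-membered ring holding one sulfur, one nitrogen and three carbons. In that ring, S1 is bonded to N5 and to C3, N5 is double-bonded to C6, and C8 links C6 to C3. The aryl group remains on C6, and the cyanomethyl group remains on C3.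

The zero of both barriers is the separated molecules; which barrier is the lower is said only for gaps over 1.0 kcal/mol; every barrier below is an electronic energy at B3LYP-D3(BJ)/def2-SVP; both media use one set of geometries, optimised in the gas phase.

In the gas phase the barrier is 3.3 kcal/mol for the 4-chlorophenyl member and 4.9 kcal/mol for the 2-fluorophenyl member, a gap of 1.6 kcal/mol with the 4-chlorophenyl member as the lower.

The 4-chlorophenyl member's barrier stands at 4.6 kcal/mol and the 2-fluorophenyl member's at 5.9 kcal/mol in a conductor-like polarizable continuum model of toluene: the 4-chlorophenyl member has the lower barrier, by 1.3 kcal/mol.

The barriers move by +1.3 kcal/mol for the 4-chlorophenyl member and by +1.0 kcal/mol for the 2-fluorophenyl member between the gas phase and the conductor-like model of toluene; taken as the 2-fluorophenyl member's barrier less the 4-chlorophenyl member's, the gap is +1.6 kcal/mol in the gas phase and +1.3 kcal/mol in the conductor-like model of toluene, a move of 0.3 kcal/mol.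

Taking the counted pairs of the class together, 522 pairs of 364 reactions, a gap moves by 0.3 kcal/mol in the median where a barrier moves by 1.5 kcal/mol (sizes alone), and by 0.6 kcal/mol or less in eight pairs of ten; among the 284 pairs with a called gap in the gas phase the order is the same in the conductor-like model of toluene for 258, the other way round for none and too close to call for 26; this pair is one of those counted.

When a further pair of the class is taken up, carry the gap over from the gas phase to the conductor-like model of toluene unchanged and allow 0.6 kcal/mol, which covers eight cases of ten; against a gap's 0.3 kcal/mol, a barrier's own median move is 1.5 kcal/mol: twice as much or more; these numbers are on the change of medium alone, not on how true the continuum model is.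

This pair's own move of the gap, 0.3 kcal/mol, lies within the 0.6 kcal/mol that covers eight cases of ten; and the order stands: the lower barrier is the 4-chlorophenyl member's in the gas phase and in the conductor-like model of toluene.

How often such an estimate holds was counted on some computed cases of the class; for further cases it may hold less often.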